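`C[C:1]1=[C:4](Br)[C@@:8]2(C(F)(F)F)[C:11](=O)[O:9][C@@H:3]1[CH:2]=[CH:6]2>>O=[C:11]=[O:9].C[c:1]1[cH:3][cH:2][cH:6][c:8](C(F)(F)F)[c:4]1Br`

`C[C:1]1=[C:4](C(F)(F)F)[C@@:8]2(C(F)(F)F)[C:11](=O)[O:9][C@@H:3]1[CH:2]=[CH:6]2>>O=[C:11]=[O:9].C[c:1]1[cH:3][cH:2][cH:6][c:8](C(F)(F)F)[c:4]1C(F)(F)F`

Read from left to right, both reactions drawn here are of one class: each is a retro-Diels-Alder loss of carbon dioxide from the bicyclic adduct of a 2-pyrone and an alkyne.

One change separates the two: on C4 the bromo member carries a bromine atom, and the trifluoromethyl member carries a trifluoromethyl group. Everything else in the drawings is identical. Each reactant is a bicycle with bridgeheads C8 and C3, joined by three bridges of two atoms each. One bridge is C4 and C1, double-bonded to each other. Another is C6 and C2, also double-bonded. The third is the ester bridge, C11 and O9, where C11 is the carbonyl carbon attached to C8 and O9 is the ring oxygen attached to C3. C1 bears a methyl group, and C8 bears a trifluoromethyl group in both members, so the trifluoromethyl member has two of these groups, on neighbouring atoms. C3, C2 and C6 each bear one hydrogen.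

Same bond changes in both members: C8-C11 breaks, and C3-O9 breaks. No bond forms between atoms that start unbonded. Note the position of the varied group: C4 is the end of neither breaking bond, but it is bonded directly to C8, one end of C8-C11.

The ester bridge leaves as carbon dioxide, with O9-C11 rising to a double bond. The six ring carbons remain as a benzene ring, with the methyl group on C1, the varied group on C4 and the trifluoromethyl group on C8.

A gap is called only where it is larger than 1.0 kcal/mol; either member's barrier starts from the reactant at its lowest located minimum; the numbers compared are barriers at B3LYP-D3(BJ)/def2-SVP in the gas phase; no structure is optimised anew for the other kind of energy: geometries and harmonic frequencies are those of B3LYP-D3(BJ)/def2-SVP; for the free energies every molecule counts as an ideal gas at 1 atm and 298.15 K.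

The bromo member's barrier stands at 15.9 kcal/mol and the trifluoromethyl member's at 16.9 kcal/mol in electronic energy: the two lie 1.0 kcal/mol apart, too close to call.

The barriers in free energy are 13.4 kcal/mol for the bromo member and 15.2 kcal/mol for the trifluoromethyl member; the gap is 1.8 kcal/mol, and the lower barrier is the bromo member's.

The change from electronic energy to free energy moves the bromo member's barrier by -2.5 kcal/mol and the trifluoromethyl member's by -1.7 kcal/mol: the gap (the trifluoromethyl member's barrier less the bromo member's) goes from +1.0 kcal/mol to +1.8 kcal/mol and so moves by 0.8 kcal/mol.

Taking the counted pairs of the class together, 329 pairs of 247 reactions, the median size of a barrier's move is 1.9 kcal/mol, that of a gap's move 0.2 kcal/mol; 0.4 kcal/mol or less is the move of eight gaps in ten; taken over the 129 pairs whose gap is called in electronic energy: the same order in free energy in 103, the other order in none, too close to call in 26; this pair is one of those counted.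

Where a further pair of the class comes in, what the gap is in electronic energy serves as the estimate in free energy, and eight of ten stay within 0.4 kcal/mol of that; a barrier by itself moves by 1.9 kcal/mol in the median, at least twice as far as a gap (0.2 kcal/mol); how true the harmonic treatment is lies outside these numbers.

This pair's own move of the gap, 0.8 kcal/mol, lies beyond the 0.4 kcal/mol that covers eight cases of ten; in electronic energy the two are too close to call; in free energy the bromo member has the lower barrier.

How often such an estimate holds was counted on some computed cases of the class; for further cases it may hold less often.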